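The case pairs `C[C:4]#[N+:7][O-:9]` with `O=C1CCC[CH:6]=[C:3]1Cl` to give the bicyclic product `C[C:4]1=[N:7][O:9][C@H:6]2CCCC(=O)[C@@:3]12Cl`. As drawn, the first partner is a linear three-atom unit: C4 carries a methyl group and is triply bonded to N7, which bears the formal positive charge, and O9 at the other end bears the negative one. The second partner is a six-membered ring ketone. Its alkene carbon C3 bears a chlorine atom and sits next to the carbonyl carbon; the other alkene carbon, C6, bears a hydrogen and is joined to a ring methylene group.

The product fixes the connectivity. C4-C3 forms and O9-C6 forms. The bond C4-N7 drops to a double bond, and C3-C6 drops to a single bond. In the product C3 is a quaternary centre holding the chlorine, the carbonyl carbon, C4 and C6. At the transition state the reacting atoms form a ring of five atoms.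

The drawing leaves several matters open. Where on the path does the transition state lie? How long are the two new bonds there? Do they change one after the other, or as a pair? How high is the climb?

Two conventions come before any value: bond orders are Wiberg bond orders in the IAO basis and charges are IAO charges, and unless something else is named, an energy here is an electronic energy at B3LYP-D3(BJ)/def2-SVP in the gas phase, and a barrier is counted from the complex of the two partners.

The place to look on the way from the reactant end is the top of the energy profile, with attention to the two contacts that close the five-membered ring. According to the calculation, at 41% of the stretch of the path in which the bonds change the electronic energy at B3LYP-D3(BJ)/def2-SVP in the gas phase is 17.7 kcal/mol above the complex of the two partners, with C4-C3 at 2.22 Å (bond order 0.29), O9-C6 at 2.11 Å (0.32). The climb to this point amounts to a barrier of 17.7 kcal/mol in electronic energy above the complex of the two partners at B3LYP-D3(BJ)/def2-SVP in the gas phase. A single-point evaluation on the same geometry yields a barrier of 18.8 kcal/mol in electronic energy above the complex of the two partners at ωB97M-V/def2-TZVP//B3LYP-D3(BJ)/def2-SVP in the gas phase.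

What remains to inspect is the product end of the stretch, where the same two distances and bond orders can be set against the values of ordinary single bonds. In the computed path, at 100% of the stretch of the path in which the bonds change the electronic energy at B3LYP-D3(BJ)/def2-SVP in the gas phase is 20.3 kcal/mol below the complex of the two partners, with C4-C3 at 1.58 Å (bond order 0.92), O9-C6 at 1.56 Å (0.85).

The question of sequence is settled by following both bond orders over the whole stretch, and here along the path O9-C6 and C4-C3 change together.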